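`CCC/C(C)=[C:9]1\[CH2:7][C:1](=O)[O:4]1`

The bonds to be made and broken are the four ring bonds of the reactant, C7-C9, C7-C1, C1-O4 and O4-C9, in `CCC/C(C)=[C:9]1\[CH2:7][C:1](=O)[O:4]1>>CCCC(C)=[C:9]=[O:4].O=[C:1]=[CH2:7]`. As drawn, from left to right, this step is a [2+2] cycloreversion of a 4-alkylidene beta-lactone to two ketenes. The reactant `CCC/C(C)=[C:9]1\[CH2:7][C:1](=O)[O:4]1` is a neutral molecule built on a four-membered ring of three carbons and one oxygen. C1 is a carbonyl carbon: it bears an exocyclic oxygen and is bonded to the ring oxygen O4, and these atoms make up the ester link of the lactone. On its other side O4 is bonded to C9. C9 carries no hydrogen; it is the ring end of a carbon-carbon double bond to an exocyclic carbon, and that exocyclic carbon bears a methyl group and a propyl group. C7 stands between C9 and C1 as a methylene group with two hydrogens and no substituent. The ring comes apart across two opposite sides: C7-C9 breaks and C1-O4 breaks, and these two bonds share no atom. The two remaining ring bonds stay in place and change in order. C7-C1 rises to a double bond, which gives the ketene `[CH2:7]=[C:1]=O`: C1 now stands between its exocyclic oxygen and C7, and C7 is a methylene end with its two hydrogens. O4-C9 rises to a double bond, which gives the ketene `CCCC(C)=[C:9]=[O:4]`: C9 now stands between O4 and the carbon with the methyl and propyl groups. Both products are neutral and open-chain. Counted from the reactant at its lowest located minimum; in this class one molecule passes through the saddle point; all at B3LYP-D3(BJ)/def2-SVP in the gas phase, the geometries and harmonic frequencies too. Zero-point energy is what a molecule's vibrations keep at absolute zero; a barrier takes in its change from starting point to saddle point. In electronic energy 52.0 kcal/mol, with zero-point energy 48.9 kcal/mol: this reaction's correction comes to -3.1 kcal/mol. Over 55 counted reactions of the class: a median of -2.8 kcal/mol, -3.1 kcal/mol to -2.6 kcal/mol for four in five. A margin of 0.3 kcal/mol around the electronic barrier less 2.8 kcal/mol took in at least four in five of these reactions: keep it for a further reaction. Here: 49.2 kcal/mol with the median correction, 48.9 kcal/mol by the calculation: 0.3 kcal/mol apart, inside the margin.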